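`CC[C:9]#[N+:6][CH2-:2].C[C:5](C(F)F)=[O:8]>>CC[C:9]1=[N:6][CH2:2][O:8][C@@:5]1(C)C(F)F`

`Fc1ccc([C:9]#[N+:6][CH2-:2])cc1.C[C:5](C(F)F)=[O:8]>>C[C@:5]1(C(F)F)[C:9](c2ccc(F)cc2)=[N:6][CH2:2][O:8]1`

Taken from left to right as drawn, each of the two reactions is a 1,3-dipolar cycloaddition of a nitrile ylide to a carbonyl group.

One group separates the ethyl member from the 4-fluorophenyl member: the substituent on C9, an ethyl group in the one and a 4-fluorophenyl group in the other. The left-hand side of each reaction holds two molecules. One is the nitrile ylide, a chain in which C9 is triply bonded to N6, N6 bears a formal positive charge, and the methylene end, C2, bears a formal negative charge. The other is a ketone, the same in both members, whose carbonyl group joins C5 to O8 and whose C5 carries a methyl group and a difluoromethyl group. The right-hand side holds one molecule, with a five-membered ring made up of C9, N6, C2, O8 and C5, and with no formal charges. Two bonds are new there: C9-C5 and C2-O8. C5-O8 drops to a single bond, and the triple bond between C9 and N6 is now a double bond. C5 has become a stereocentre. The changed group stands directly on C9, an atom whose bonds change, on both sides: at the nitrile end of the ylide on the left, and on the ring carbon joined to C5 on the right. The fluorine of the 4-fluorophenyl member lies further off, para to C9 on the benzene ring.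

Either member's reaction energy is a difference between the separate, relaxed molecules of the two sides: right-hand side less left-hand side; what is compared throughout is the electronic reaction energy in the gas phase; a difference of 1.0 kcal/mol or less is too close to call; above that, the lower reaction energy is the more negative or less positive one; the structures of reactants and products were optimised once, at B3LYP-D3(BJ)/def2-SVP, and both levels use them.

At B3LYP/def2-SVP the ethyl member shows a reaction energy of -52.3 kcal/mol, the 4-fluorophenyl member one of -50.2 kcal/mol: the ethyl member is lower in reaction energy by 2.1 kcal/mol.

At B3LYP-D3(BJ)/def2-SVP, -59.3 kcal/mol is computed as the reaction energy of the ethyl member, -58.5 kcal/mol as that of the 4-fluorophenyl member; neither is named as the lower, since 0.8 kcal/mol is too close to call.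

On paper, the 4-fluorophenyl member's reaction forwards and the ethyl member's backwards add up to an exchange, whose energy is the 4-fluorophenyl member's reaction energy less the ethyl member's.

Between B3LYP/def2-SVP and B3LYP-D3(BJ)/def2-SVP the shifts in reaction energy are -7.0 kcal/mol for the ethyl member, -8.3 kcal/mol for the 4-fluorophenyl member; the difference was +2.1 kcal/mol and becomes +0.8 kcal/mol: a change of 1.3 kcal/mol.

The count for this class covers 38 pairs built from 39 reactions: the median sizes are 6.3 kcal/mol for the shift of a reaction energy and 1.6 kcal/mol for the change of a difference; in eight pairs out of ten the change stays at 2.3 kcal/mol or less; of 19 pairs with a lower member at B3LYP/def2-SVP, that member is still the lower at B3LYP-D3(BJ)/def2-SVP in 12, the other one in 2, and the call is too close in 5; the pairs counted for the class include this pair.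

On a further pair from this class, the difference at B3LYP-D3(BJ)/def2-SVP can be put equal to the one at B3LYP/def2-SVP, a rule that is off by 2.3 kcal/mol or less eight times out of ten; in 12 of the 19 ranked pairs the lower member stays the same; a difference changes by 1.6 kcal/mol in the median, a reaction energy on its own shifts by 6.3 kcal/mol: at least twice as much; whether either level is right in itself, these counts do not say.

This pair: a change of 1.3 kcal/mol in the difference, within the 2.3 kcal/mol that covers eight pairs in ten; the ethyl member lies lower at B3LYP/def2-SVP, while at B3LYP-D3(BJ)/def2-SVP no lower member can be named.

How often such an estimate holds was counted on some computed cases of the class; for further cases it may hold less often.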